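In the reaction `CC(C)C/[C:5](=[N:4]\C)[O:3][C:8](C)=O>>CC(C)C[C:5]([N:4](C)[C:8](C)=O)=[O:3]`, the reactant carries a methyl group on N4 and an acetyl group on O3. The step drawn here, read from left to right, is a Mumm rearrangement. In the reactant, C5 bears an isobutyl group, is double-bonded to N4 and single-bonded to O3. C8 is the carbonyl carbon of the acetyl group: it bears a methyl group and a doubly bonded oxygen that carries no label, and its single bond to O3 is its only link to the rest of the molecule. The atoms N4, C5, O3 and C8 form a chain in that order, so N4 and C8 stand three bonds apart as drawn. In the step, O3-C8 breaks and N4-C8 forms. C5-N4 drops to a single bond, and C5-O3 rises to a double bond. In the product `C[C:8](=O)[N:4](C)[C:5](=[O:3])CC(C)C`, N4 bears the methyl group and two acyl carbons, C5 and C8, and O3 is a carbonyl oxygen bound to C5 alone. Measured from the reactant at its lowest located minimum, the two barriers share one level, B3LYP-D3(BJ)/def2-SVP in the gas phase, which also gave geometries and harmonic frequencies; in this class one molecule passes through the saddle point. A barrier with zero-point energy is the electronic barrier plus the change in the energy that vibrations retain at absolute zero. This step shows 18.1 kcal/mol as electronic barrier and 17.3 kcal/mol with zero-point energy, hence a correction of -0.8 kcal/mol. In the 155 steps counted for this class the median correction is -0.8 kcal/mol, four in five from -1.1 kcal/mol to -0.6 kcal/mol; this step's correction lies inside that range. Take 0.8 kcal/mol off a further step's electronic barrier to estimate its barrier with zero-point energy; of the class's counted steps at least four in five lay within the margin, 0.3 kcal/mol. Here: 18.1 kcal/mol less 0.8 kcal/mol leaves 17.3 kcal/mol, against 17.3 kcal/mol computed: 0.0 kcal/mol apart, inside the margin.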